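A: Start at the reactant end, with every bond as drawn. The reactant is `Fc1cc(F)cc([C:3](=[CH2:8])/[CH:4]=[CH:1]\[CH3:9])c1`. C3 carries the difluorophenyl ring and a double bond to the methylene carbon C8. C3 is joined to C4 by a single bond, C4 to C1 by a double bond, and C1 bears the methyl carbon C9, which holds H9.

B: And the product?

A: `Fc1cc(F)cc(/[C:3]([CH3:8])=[CH:4]/[CH:1]=[CH2:9])c1`. The former H9 now stands on C8, which has become a methyl group on C3, and C9 has become a terminal methylene.

B: Then let me list the changes. H9-C9 breaks and H9-C8 forms.

A: Yes, and the carbon chain is redrawn. C9-C1 rises to a double bond. C4-C3 rises to a double bond. C1-C4 drops to a single bond. C3-C8 drops to a single bond.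

B: So one hydrogen travels from one end of a chain of five carbon atoms to the other. What do we want to know?

A: Where does the transition state lie on the way? How far has each bond to H9 come there? How high is the barrier? And does the path have one stage or several?

B: Fix the conventions, please.

A: For the energies, unless something else is named, an energy here is an electronic energy at B3LYP-D3(BJ)/def2-SVP in the gas phase, and a barrier is counted from the minimum at the reactant end of the path. For the bonds, by bond order is meant the Wiberg bond order in the IAO basis.

B: Then look at H9 near the start of the stretch. Where does it stand between C9 and C8?

A: 3% into the stretch of the path in which the bonds change, the electronic energy at B3LYP-D3(BJ)/def2-SVP in the gas phase stands at 13.1 kcal/mol above the minimum at the reactant end of the path; H9-C8 is 2.02 Å long (bond order 0.05), H9-C9 is 1.11 Å long (0.90).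

B: Next I want the top of the profile. Where is it?

A: In the calculation, the transition state comes at 49% of the stretch of the path in which the bonds change. There the thing to watch is again H9 between its two carbon atoms: 49% into the stretch of the path in which the bonds change, the electronic energy at B3LYP-D3(BJ)/def2-SVP in the gas phase stands at 32.4 kcal/mol above the minimum at the reactant end of the path; H9-C8 is 1.43 Å long (bond order 0.47), H9-C9 is 1.43 Å long (0.46).

B: How do the two bonds to H9 compare at that point?

A: The computed bond orders say that at the transition state, H9-C9 and H9-C8 are about equally far along. Followed one by one along the path, H9-C9 is half changed at 48% of the stretch of the path in which the bonds change, and H9-C8 is half changed at 50% of that stretch.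

B: And the character of the saddle point?

A: Judged by how far the bond changes have come, the transition state is central.

B: Is there any halt on the way?

A: As for the shape, the path runs in one stage.

B: Now the height.

A: The geometry's own level yields a barrier in electronic energy above the minimum at the reactant end of the path at B3LYP-D3(BJ)/def2-SVP in the gas phase that comes to 32.4 kcal/mol. The second level, on the same geometries, yields a barrier in electronic energy above the minimum at the reactant end of the path at ωB97M-V/def2-TZVP//B3LYP-D3(BJ)/def2-SVP in the gas phase that comes to 37.0 kcal/mol.

B: Finish at the product side. Where is H9 close to the end of the stretch?

A: 95% into the stretch of the path in which the bonds change, the electronic energy at B3LYP-D3(BJ)/def2-SVP in the gas phase stands at 14.2 kcal/mol above the minimum at the reactant end of the path; H9-C8 is 1.11 Å long (bond order 0.89), H9-C9 is 2.00 Å long (0.06).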